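`COC/[CH:3]=[CH:7]/[O:5][CH2:6][CH:4]=[CH2:1]`

Student: How high is the barrier for the rearrangement of this allyl vinyl ether, and what does the number become when other levels are applied to the same optimised structures?

Tutor: Begin with the ring of atoms in which the bonds change. At the saddle point the reacting atoms C1, C4, C6, O5, C7 and C3 form a ring of six atoms, and the calculation finds it in a boat shape. Now read the reactant `COC/[CH:3]=[CH:7]/[O:5][CH2:6][CH:4]=[CH2:1]` along that chain. C3 and C7 are the vinyl carbons, joined by a double bond, and C7 carries the ether oxygen O5. O5 is bonded to the methylene carbon C6, C6 to C4, and C4 is joined to the terminal carbon C1 by a double bond. C3 also carries the methoxymethyl group, which takes no part in the bond changes.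

The two ends of the chain are C3 and C1. C3-C1 forms as a new bond. O5-C6 breaks. The other four bonds of the chain change their order. C7-O5 rises to a double bond, giving the aldehyde group of the product. C6-C4 rises to a double bond as well. C3-C7 drops to a single bond, and C4-C1 drops to a single bond. The result is `COC[C@H:3]([CH2:1][CH:4]=[CH2:6])[CH:7]=[O:5]`, in which C3 has become a stereocentre bearing the aldehyde group, the allyl group and the methoxymethyl group.

How much energy does this reorganisation cost, and how much does it give back? A convention comes before any number: energies are given in electronic energy at B3LYP-D3(BJ)/def2-SVP in the gas phase, unless something else is named, and a barrier is counted from the reactant at its lowest located minimum. For the step at the level of the geometries, the computed result is a barrier of 30.2 kcal/mol in electronic energy above the reactant at its lowest located minimum at B3LYP-D3(BJ)/def2-SVP in the gas phase. Across the step there is a reaction energy of -17.6 kcal/mol in electronic energy between the separate, relaxed molecules of the two sides at B3LYP-D3(BJ)/def2-SVP in the gas phase.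

What do the other two levels say for the same saddle point and minima? Take them one after another. Single points on the optimised structures yield a barrier of 38.3 kcal/mol in electronic energy above the reactant at its lowest located minimum at M06-2X/def2-TZVP//B3LYP-D3(BJ)/def2-SVP in the gas phase. As for the shift, set against B3LYP-D3(BJ)/def2-SVP, M06-2X/def2-TZVP//B3LYP-D3(BJ)/def2-SVP raises the barrier, counted from the reactant at its lowest located minimum, by 8.1 kcal/mol, both in electronic energy in the gas phase. For the two sides of the step, the same single points give a reaction energy of -15.1 kcal/mol in electronic energy between the separate, relaxed molecules of the two sides at M06-2X/def2-TZVP//B3LYP-D3(BJ)/def2-SVP in the gas phase.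

Then the third level, where the saddle point stands at a barrier of 36.9 kcal/mol in electronic energy above the reactant at its lowest located minimum at ωB97M-V/def2-TZVP//B3LYP-D3(BJ)/def2-SVP in the gas phase. Here, set against B3LYP-D3(BJ)/def2-SVP, ωB97M-V/def2-TZVP//B3LYP-D3(BJ)/def2-SVP raises the barrier, counted from the reactant at its lowest located minimum, by 6.7 kcal/mol, both in electronic energy in the gas phase. The step closes with a reaction energy of -17.7 kcal/mol in electronic energy between the separate, relaxed molecules of the two sides at ωB97M-V/def2-TZVP//B3LYP-D3(BJ)/def2-SVP in the gas phase.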